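Start with what is drawn. In `C[CH:8]([C:5]#[C:9]O)[OH:2]` the carbon C8 bears a methyl group, a hydrogen and the hydroxyl oxygen O2, and it is joined to C5. C5 is triply bonded to C9, and C9 carries a hydroxyl group of its own. In the product `C[CH:8]=[C:5]=[C:9](O)[OH:2]` the oxygen O2 stands on C9, beside the hydroxyl that was already there, and the carbon chain from C8 through C5 to C9 is drawn as an allene. Four bonds are involved. O2-C9 forms. C8-O2 breaks. C9-C5 drops to a double bond, and C8-C5 rises to a double bond. The hydroxyl group moves from one end of a three-carbon unit to the other, and at the transition state the reacting atoms O2, C8, C5 and C9 form a ring of four atoms.

What would one expect from the structures alone? The forecaster reasoned that a hydroxyl shift through so small a ring would be geometrically and electronically awkward, so it expected a costly climb. The forecaster thought that the lone pairs on oxygen could engage the new carbon as the old bond loosens, and it expected this to keep everything in one continuous passage with no intermediate. The forecaster argued that the methyl group and the alkyne should support positive character at C8, so that the bond from C8 to oxygen would give way ahead of the other. It reasoned that the hydroxyl already on C9 should make that carbon a poorer place for the incoming oxygen, so that the new bond would close afterwards; that premise is probably mistaken, since in an ynol the carbon bearing the hydroxyl is the more electrophilic end of the triple bond. The forecaster judged the starting ynol to be the less comfortable arrangement, and it expected a transition state in the middle of the path.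

Now along the path. Two conventions are needed: unless something else is named, an energy here is an electronic energy at B3LYP-D3(BJ)/def2-SVP in the gas phase, and a barrier is counted from the minimum at the reactant end of the path, and the bond orders are of Wiberg's kind, in the IAO basis.

The thing to watch on the way up is the oxygen O2 and its distance to each of its two carbons. 24% into the stretch of the path in which the bonds change, the electronic energy at B3LYP-D3(BJ)/def2-SVP in the gas phase stands at 48.7 kcal/mol above the minimum at the reactant end of the path; O2-C9 is 1.91 Å long (bond order 0.27), C8-O2 is 1.61 Å long (0.78).

Where does the top lie? The transition state comes at 45% of the stretch of the path in which the bonds change. The calculation finds there a barrier of 55.3 kcal/mol in electronic energy above the minimum at the reactant end of the path at B3LYP-D3(BJ)/def2-SVP in the gas phase. A single-point check on the same geometry yields a barrier of 54.6 kcal/mol in electronic energy above the minimum at the reactant end of the path at ωB97M-V/def2-TZVP//B3LYP-D3(BJ)/def2-SVP in the gas phase. As for the height, the blind forecast of 45.0 kcal/mol for the barrier in electronic energy above the minimum at the reactant end of the path at B3LYP-D3(BJ)/def2-SVP in the gas phase lies 10.3 kcal/mol under the calculated value. The blind forecast that the transition state would be central holds: judged by how far the bond changes have come, the transition state is central.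

Next comes the question of which of the two bonds to oxygen moves when. For the new bond, O2-C9 is half changed at 43% of the stretch of the path in which the bonds change; for the old one, C8-O2 is half changed at 49% of that stretch. On the sequence, the blind forecast that C8-O2 would change before O2-C9 along the path has the numbers leaning against it: they put O2-C9 ahead, though not by enough on every measure for a firm call.

Beyond the top, look again at the same two distances, now near the product end of the stretch. 96% into the stretch of the path in which the bonds change, the electronic energy at B3LYP-D3(BJ)/def2-SVP in the gas phase stands at 29.6 kcal/mol above the minimum at the reactant end of the path; O2-C9 is 1.43 Å long (bond order 0.93), C8-O2 is 2.29 Å long (0.05).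

That leaves the form of the path as a whole: the blind forecast that the path would run in one stage holds: the path has a single stage.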